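Six atoms make up the ring in which the bonds change, here in `N#C[c:1]1[cH:8][cH:6]o[cH:3]1.N#C[C:2]#[CH:7]>>N#C[C:1]1=[CH:8][C@H:6]2O[C@@H:3]1[CH:7]=[C:2]2C#N`: C3, C1, C8 and C6 of the furan, C7 and C2 of the alkyne. The furan is a five-membered ring of four carbons and one oxygen, with the oxygen between C3 and C6, and each of those two carbons carries one hydrogen. A cyano group sits on C1, right next to C3, while C8, next to C6, carries a hydrogen. The alkyne is cyanoacetylene: C2 carries its cyano group, C7 its hydrogen. The two furan carbons beside the oxygen add across the triple bond: C3-C7 forms on the side of the furan's cyano group, and C6-C2 forms on the other side. No bond breaks. C2-C7 drops to a double bond, C8-C1 rises to a double bond, and C6-C8 and C1-C3 drop to single bonds. New in the product: a six-carbon ring spanned by the oxygen, with C3 and C6 now each bearing a hydrogen, the oxygen and two ring carbons.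

36 reactions that we have computed ourselves make up a card (a summary in numbers, counted over reactions of one class) of this reaction's class: each is, as drawn, a Diels-Alder reaction with an alkyne as the dienophile; all of them pair cyanoacetylene or dicyanoacetylene with a cyclopentadiene or a furan that bears one group, or with a 1,3-butadiene that bears one or two groups; each holds 10 to 11 non-hydrogen atoms in all. The level is ωB97M-V/def2-TZVP//B3LYP-D3(BJ)/def2-SVP in the gas phase, the energies are electronic, and a barrier counts from the separated molecules. With 17.5 kcal/mol as their median, eight of ten of the card's barriers fall between 15.7 kcal/mol and 22.2 kcal/mol. As an estimate for a member left out, the median of the others has a mean absolute error of 2.0 kcal/mol; for 64% of the members it lies within two kcal/mol. Estimated from the other members alone, this reaction's barrier is 17.4 kcal/mol. For this reaction the calculation gives a barrier of 24.0 kcal/mol. The range of eight in ten of the card's barriers has this one over its upper end. The estimate stands 6.6 kcal/mol too low, which is larger than the 2.0 kcal/mol that the card errs by on the mean. The card tells the two forming bonds by their length: in each of its reactions the shorter one and the longer one; at the saddle point, the shorter forming bond (C3-C7 here) spans 1.97 Å to 2.21 Å over the card's middle eight tenths, is estimated at 2.07 Å and calculated at 1.89 Å; the longer forming bond (C6-C2 here) spans 2.37 Å to 2.76 Å over the card's middle eight tenths, is estimated at 2.50 Å and calculated at 2.52 Å.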